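Start with the drawing and the groups at the reacting atoms: `C[C:1](=[O:9])[N-:6][N+:4]#[C:8]c1ccccn1>>C[c:1]1[o:9][c:8](-c2ccccn2)[n:4][n:6]1`. The step drawn here, read from left to right, is a ring closure of an N-acyl nitrile imine to a 1,3,4-oxadiazole.

C1 carries a methyl group and is the carbon of a carbonyl, with O9 as its oxygen. C8 carries a pyridine ring, attached through the ring carbon next to the pyridine nitrogen. Two nitrogens stand between C1 and C8: N6, bonded to C1, has a formal negative charge, and N4, triply bonded to C8, has a formal positive charge. The reactant is one open-chain molecule, in which O9, C1, N6, N4 and C8 make a chain of five atoms with O9 at one end and C8 at the other. The product is a neutral molecule with no formal charges, a five-membered ring of those same five atoms. The one new bond is C8-O9, which joins the two ends of the chain. No bond is lost outright; the other changes are changes of drawn bond order. C1-O9 drops to a single bond. N6-C1 rises to a double bond. C8-N4, triple in the reactant, is a double bond in the ring.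

A reaction energy is the difference between the reactant and the product, each at its lowest located minimum; all energies are electronic energies in the gas phase; one set of geometries, optimised at B3LYP-D3(BJ)/def2-SVP, serves both levels. For this step the calculation gives a reaction energy of -32.5 kcal/mol at B3LYP/def2-SVP and of -33.3 kcal/mol at B3LYP-D3(BJ)/def2-SVP: a shift of -0.8 kcal/mol. For this class (134 counted steps), the shift has a median of -0.9 kcal/mol, eight of ten from -1.0 kcal/mol to -0.5 kcal/mol; this step is among those counted and lies inside that span. For a further step of this class, its reaction energy at B3LYP/def2-SVP less 0.9 kcal/mol stands for the one at B3LYP-D3(BJ)/def2-SVP, with a margin of 0.4 kcal/mol, that span's farthest reach from its median; such a margin covers the move from one level to the other and says nothing of the error left at the second. This step by the rule: -32.5 kcal/mol less 0.9 kcal/mol comes to -33.4 kcal/mol; the value computed at B3LYP-D3(BJ)/def2-SVP is -33.3 kcal/mol; the two values lie 0.1 kcal/mol apart, inside the margin. For steps of this kind the more reliable ωB97M-V/def2-TZVP puts the reaction energy about 9 kcal/mol lower than B3LYP-D3(BJ)/def2-SVP does, which would make it about -42 kcal/mol for this step.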